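In `[CH:6]#[N+:3][NH-:5].C1CC1[CH:9]=[CH2:2]>>C1CC1[C@@H:9]1[NH:5][N:3]=[CH:6][CH2:2]1`, the bonds to be made are C6-C2 and N5-C9, and those to be given up are the pi bond of C2-C9 and one pi bond of C6-N3. As drawn, from left to right, this step is a 1,3-dipolar cycloaddition of a nitrile imine to an alkene. The reactant `[CH:6]#[N+:3][NH-:5]` is a chain of three heavy atoms, C6, N3 and N5. C6 carries one hydrogen and a triple bond to N3. N3 carries the formal positive charge and has no hydrogen. N5 carries one hydrogen and the formal negative charge. Each end of this chain therefore bears a single hydrogen as its only substituent. The alkene `[CH2:2]=[CH:9]C1CC1` has its double bond between C2 and C9. C2 is an unsubstituted methylene end with two hydrogens. C9 bears one hydrogen and a cyclopropyl group, a ring of three carbons attached to C9 through one of them. The two alkene carbons are thus different, and the drawn product shows how the ends pair up. C6, the carbon end of the nitrile imine, bonds to the methylene end C2. N5, the nitrogen end, bonds to C9, the carbon that bears the cyclopropyl group. C2-C9 drops to a single bond. C6-N3, triple as drawn in the reactant, stands as a double bond in the product. N3-N5 is drawn as a single bond on both sides of the arrow. At the saddle point, the reacting atoms C6, N3, N5, C9 and C2 form a ring of five atoms. The product `[CH:6]1=[N:3][NH:5][C@@H:9](C2CC2)[CH2:2]1` contains a five-membered ring of three carbons and two nitrogens, in the sequence C9, N5, N3, C6, C2 and back to C9. In this ring C6 still carries its hydrogen, N5 still carries its hydrogen, and C2 is a methylene group between C6 and C9. The formal charges on N3 and N5 are gone in the drawn product. The cyclopropyl group stays attached to C9 and is drawn intact. C9 is a stereocentre in the product, with N5, C2, the cyclopropyl group and a hydrogen as its four different neighbours, and one configuration is drawn. At B3LYP-D3(BJ)/def2-SVP in the gas phase: electronic energies, counted from the complex of the two partners; a bond's progress is the share made of its change in Wiberg bond order between the path's two ends. 10.6 kcal/mol up to the saddle point, -57.3 kcal/mol from end to end of the path. The saddle point in numbers: C6-C2 2.27 Å (bond order 0.28) and N5-C9 2.49 Å (bond order 0.20). The 273 steps of its class, computed alike, have a median of 23% for how far the two forming bonds have come at the saddle point, and eight of ten lie between 19% and 26%; here it is 24% on the mean: this step lies inside that span. Of these steps the half with a reaction energy of -56.0 kcal/mol or under has its saddle points at a median of 22%, the other half at 25%: in this class the bonds have come less far at the saddle points of the more downhill steps; this step is of the more downhill half. Taken class by class, 87 classes computed alike: the classes' saddle points lie at a median of 27% in the third with the most downhill median reaction energies (-107.9 kcal/mol to -31.5 kcal/mol), 39% in the middle third, 51% in the third at the uphill end (-9.5 kcal/mol to +39.7 kcal/mol); this step's class, at -56.0 kcal/mol, belongs to the first third; for related steps textbooks know this direction, the more downhill the earlier the saddle point, as the Hammond postulate. Eight of ten or more of the steps of this step's class keep within 4 points of its median; allow for as much on a next step of the class; less far the more downhill that next step is.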